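Which bonds have to change in `[CH:8]#[N+:4][CH2-:7].CC(=O)[C:6]1=[CH:1]C(=O)C=CC1=O>>CC(=O)[C@:6]12C(=O)C=CC(=O)[C@H:1]1[CH2:7][N:4]=[CH:8]2`, and what should I allow for on its barrier?

The bonds to make are C8-C6 and C7-C1; no bond is broken outright, and C6-C1 drops to a single bond. The step drawn here, read from left to right, is a 1,3-dipolar cycloaddition of a nitrile ylide to an alkene.

Take the two molecules in turn. The nitrile ylide is a chain of three heavy atoms. C8 at one end carries one hydrogen and a triple bond to N4. N4 in the middle carries the formal positive charge. C7 at the other end is a methylene carbon with the formal negative charge, and a single bond joins it to N4, as drawn on both sides of the arrow. The two ends, C8 and C7, are the atoms that take up the new bonds.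

The alkene partner is a benzoquinone: a six-membered ring with two ring carbonyl groups and two carbon-carbon double bonds. The double bond that reacts is the one between C6 and C1. C6 carries an acetyl group, C1 carries one hydrogen, and each has a ring carbonyl carbon as a neighbour. The other double bond of the ring stands unchanged in the product. C8 thus joins the carbon with the acetyl group, and C7 joins the carbon with the hydrogen.

The product holds a new five-membered ring of C6, C8, N4, C7 and C1, fused to the six-membered ring. A double bond now joins C8 and N4, C7 is a methylene group between N4 and C1, and C6 bears the acetyl group on a quaternary carbon. C1 keeps its hydrogen. The formal charges are gone.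

Barriers from the complex of the two partners, in electronic energy, in the gas phase, on geometries optimised at B3LYP-D3(BJ)/def2-SVP. The two molecules first bind to a complex that lies 3.7 kcal/mol below them at B3LYP/def2-SVP; the saddle point lies above that complex and 1.1 kcal/mol below the separated molecules: hence the barriers here count from the complex. One caution: in a basis of this size each partner borrows the other's basis functions once the two are close, which lowers the complex and the transition state by a few kcal/mol against the separated molecules (basis-set superposition). This step's barrier reads 2.6 kcal/mol at B3LYP/def2-SVP and 1.3 kcal/mol at B3LYP-D3(BJ)/def2-SVP, a move by -1.3 kcal/mol. Among the 193 steps of its class computed alike the median move is -2.3 kcal/mol; between -3.2 kcal/mol and -1.1 kcal/mol lie eight of ten: this step lies inside that span. For a next step of this class computed alike: add the class's median to the barrier at B3LYP/def2-SVP and allow for 1.2 kcal/mol: in eight of ten or more of these steps the sum lay that near the barrier at B3LYP-D3(BJ)/def2-SVP. This step's own sum, 0.3 kcal/mol, misses its barrier at B3LYP-D3(BJ)/def2-SVP by 1.0 kcal/mol: within the allowance; taken as it is, the barrier at B3LYP/def2-SVP misses that at B3LYP-D3(BJ)/def2-SVP by 1.3 kcal/mol; this step is itself among the 193 steps counted.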